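`C[C:1]#[N+:2][O-:9].COC(=O)[C:4](OC(C)=O)=[CH2:3]`

Two bonds have to be made: C1-C3 forms and O9-C4 forms. No bond of the drawn structures is broken outright. The partners are `C[C:1]#[N+:2][O-:9]`, in which C1, N2 and O9 stand in a row, and `COC(=O)[C:4](OC(C)=O)=[CH2:3]`, in which the methylene carbon C3 is double-bonded to C4. C4 carries both the acetoxy group and the methyl ester group. The product is `COC(=O)[C@:4]1(OC(C)=O)[O:9][N:2]=[C:1](C)[CH2:3]1`, a ring of five atoms as drawn.

Inside the partners the drawing changes as well. C1-N2 drops to a double bond. C3-C4 drops to a single bond. At the transition state the reacting atoms form a ring of five atoms, and the carbonyl group of the methyl ester is s-cis to the reacting C3-C4 double bond.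

That leaves four things open. Does the ring close in one go or with a stop on the way? Where on the path does the energy reach its top, and how high is that top? Which of the two new bonds has come further at a given point?

Some conventions are needed for the walk along the path: charges are IAO charges and bond orders are Wiberg bond orders in the IAO basis. For the energies, barriers are counted from the complex of the two partners; unless something else is named they are given in electronic energy, in the gas phase, at B3LYP-D3(BJ)/def2-SVP.

On the shape of the path, the calculation finds that the path runs in one stage.

Now to the reactant end, where the thing to look at is the distance from C1 to the methylene carbon and the distance from O9 to the substituted carbon. In the computed path, 24% into the stretch of the path in which the bonds change, the electronic energy at B3LYP-D3(BJ)/def2-SVP in the gas phase stands at 16.0 kcal/mol above the complex of the two partners; C1-C3 is 2.19 Å long (bond order 0.27), O9-C4 is 2.45 Å long (0.13).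

Where is the top? According to the calculation, the transition state comes at 28% of the stretch of the path in which the bonds change. By a second measure, judged by how far the bond changes have come, the transition state is early.

How high is it? The climb comes out as a barrier of 16.1 kcal/mol in electronic energy above the complex of the two partners at B3LYP-D3(BJ)/def2-SVP in the gas phase. On the same geometry, the second method gives a barrier of 18.9 kcal/mol in electronic energy above the complex of the two partners at ωB97M-V/def2-TZVP//B3LYP-D3(BJ)/def2-SVP in the gas phase.

Beyond the top, the same two distances and their bond orders are again what to watch, now side by side with the energy. Further on, 49% into the stretch of the path in which the bonds change, the electronic energy at B3LYP-D3(BJ)/def2-SVP in the gas phase stands at 7.8 kcal/mol above the complex of the two partners; C1-C3 is 1.81 Å long (bond order 0.71), O9-C4 is 2.25 Å long (0.35).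

Do the two new bonds change side by side, or one after the other? A mark for each bond helps here. For the carbon-carbon bond, C1-C3 reaches half of its change at 37% of the stretch of the path in which the bonds change. For the carbon-oxygen bond, O9-C4 reaches half of its change at 64% of that stretch.

As for the sequence, along the path O9-C4 lags behind C1-C3.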